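The forecaster in this case could see the drawn structures, the two bonds that change, the level and the medium; it could see no number of the calculation. The step as drawn is `c1ccc(cc1)[C@@H]1[C@@H](OCc2cc(cc(C(F)(F)F)c2)C(F)(F)F)CC[C@H]1C[N:4](CCC[CH2:6][Br:7])CC(=O)N>>[CH2:6]1CCC[N+:4]1(C[C@H]1[C@@H]([C@H](CC1)OCc1cc(C(F)(F)F)cc(c1)C(F)(F)F)c1ccccc1)CC(N)=O.[Br-:7]`. As drawn, the step is a ring closure in which an amine expels bromide from its own chain. In the reactant, N4 is a tertiary amine nitrogen bearing three carbon groups: a methylene next to a primary amide, a four-carbon chain that ends at C6 with Br7, and a methylene on a cyclopentane ring. That ring also carries a phenyl group and an ether oxygen joined to a benzyl group with two trifluoromethyl groups. In the drawing, N4-C6 forms and C6-Br7 breaks. The product is a cation with a formal positive charge on a ring nitrogen, and its new ring has five members; a bromide ion stands beside it.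

The forecaster reasoned that in the gas phase a separated cation and anion would find only their mutual attraction and nearby donors to stabilise them. It thought that the carbamoylmethyl group would make N4 less nucleophilic and that the cyclopentylmethyl substituent would hinder it. The tether should bend the angle at C6 away from linear. The amide might turn an amino hydrogen toward the departing bromide, and the large molecule could help stabilise the developing charge. The forecaster concluded that the barrier would stand below that of a comparable intermolecular reaction with a weak amine. It reasoned that the ion pair should develop late in the gas phase, so N4-C6 should be fairly advanced at the transition state, and C6-Br7 should be stretched.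

The source of both geometries and energies is OrbMol v2 (a neural network potential). Throughout, the zero is the minimum on the reactant side, with gas-phase electronic energy. The calculation arrives at a 26.2 kcal/mol barrier. The blind guess of 22.0 kcal/mol for the barrier proved 4.2 kcal/mol too low. The step carries a reaction energy that comes to 5.7 kcal/mol between the path's two minima, with the products still together as an ion pair. The path was traced from one starting conformer.

Now the saddle point itself. GFN2-xTB provided the bond orders, of Wiberg's kind. For the forming bond, the computed structures give N4-C6 measuring 1.54 Å at the product end of the path and an N4-C6 distance of 2.02 Å in the transition structure. The guess of 2.05 Å for N4-C6 turned out 0.03 Å too long. The optimised saddle point shows a bond order of 0.36 for N4-C6 and a bond order of 0.51 for C6-Br7. The carbon-bromine bond itself shows C6-Br7 measuring 1.96 Å at the path's start and a C6-Br7 distance of 2.54 Å in the transition structure. As regards the departing bromide, the guess of 2.50 Å for C6-Br7 turned out 0.04 Å too short. The potential was fitted to ωB97M-V with def2-TZVPD. The uphill reaction energy belongs to the gas phase. A polar solvent stabilises the ammonium and bromide ions, and there such a ring closure runs downhill.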